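In `C[C:4](=[O:2])[C:5](C)(C)[C:6](N)=O>>C[C:4]([O:2][C:6](N)=O)=[C:5](C)C`, C6-O2 forms between the amide carbon and the ketone oxygen. C6-C5 breaks, and this is the bond that ties the amide group to the carbon skeleton. Its class: steps of two public data sets, computed anew, in which bonds between the same elements form, break and change their order in the same pattern. The reactant is a ketone and a primary amide in one molecule, with a single carbon between the two carbonyl carbons. That carbon, C5, is quaternary: it bears two methyl groups and is bonded to C4, the ketone carbon, and to C6, the amide carbon. C5 carries no hydrogen. C4 bears a methyl group and is doubly bonded to O2. C6 bears an amino group and a carbonyl oxygen, and neither of these appears among the bonds that change. Two further bonds change their order: C4-O2 drops to a single bond and C4-C5 rises to a double bond. The amide group thus passes from carbon C5 to oxygen O2. No hydrogen shifts in this step and no atom enters or leaves, so reactant and product are isomers. At the saddle point the reacting atoms C4, C5, C6 and O2 form a ring of four atoms. What is new in the product is a carbamate linkage, in which O2 joins C4 to C6, and a tetrasubstituted carbon-carbon double bond, with C4 bearing the methyl group and O2, and C5 bearing its two methyl groups.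

Counted from the minimum at the reactant end of the path: electronic energies, gas phase, geometries from B3LYP-D3(BJ)/def2-SVP throughout. Between B3LYP/def2-SVP and B3LYP-D3(BJ)/def2-SVP this step's barrier moves by +0.6 kcal/mol: from 66.2 kcal/mol to 66.8 kcal/mol. Eight of ten of the 241 steps of its class computed alike show a move between -0.4 kcal/mol and +0.7 kcal/mol, with a median of +0.3 kcal/mol: this step lies inside that span. A small median move, +0.3 kcal/mol: what counts on a next step of this class computed alike is the allowance, 0.7 kcal/mol around the barrier at B3LYP/def2-SVP with the median added: it held in eight of ten or more of these steps. This step's own sum, 66.5 kcal/mol, misses its barrier at B3LYP-D3(BJ)/def2-SVP by 0.3 kcal/mol: within the allowance; without the median added the miss is 0.6 kcal/mol; this step is one of the 241 steps counted.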